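Student: People keep quoting "the barrier" for this ring closure, so which number is it, and how many are there?

Tutor: Start with the bonds. Two have to be made in `NC(=O)/[C:8](=[CH:1]\CCC[CH:5]=[CH2:2])[CH:7]=[CH2:3]>>NC(=O)[C:8]1=[CH:7][CH2:3][CH2:2][C@@H:5]2CCC[C@H:1]21`: C1-C5 and C3-C2. No bond breaks as drawn: C1-C8, C7-C3 and C5-C2 each drop to a single bond, and C8-C7 rises to a double bond. The step drawn here, read from left to right, is an intramolecular Diels-Alder reaction. Three methylene groups link C1 to C5 in the reactant, and the amide group stands on C8. The product holds a six-membered ring, with the amide group on its double bond, fused to a five-membered ring. At the saddle point the ring fusion is trans.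

Now your question splits into three smaller ones. How high is the climb to that saddle point? Does the answer change with the kind of energy? And from which point is it counted?

We need one convention to begin with: what follows is electronic energy at ωB97M-V/def2-TZVP on geometries from B3LYP-D3(BJ)/def2-SVP in the gas phase, with each barrier counted from the reactant at its lowest located minimum, wherever nothing else is named. The calculation then assigns this step a barrier of 23.4 kcal/mol at ωB97M-V/def2-TZVP//B3LYP-D3(BJ)/def2-SVP in the gas phase, in electronic energy, above the reactant at its lowest located minimum.

Let us walk through the kinds of energy, one at a time. The first stop is a barrier of 24.3 kcal/mol at ωB97M-V/def2-TZVP//B3LYP-D3(BJ)/def2-SVP in the gas phase, in electronic energy with zero-point energy, above the reactant at its lowest located minimum. The second stop is a barrier of 23.1 kcal/mol at ωB97M-V/def2-TZVP//B3LYP-D3(BJ)/def2-SVP in the gas phase, in enthalpy, above the reactant at its lowest located minimum.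

The free energy of activation is the difference in free energy between the saddle point and the reactant, at a stated temperature and standard state. For this step the calculation reports a barrier of 26.8 kcal/mol at ωB97M-V/def2-TZVP//B3LYP-D3(BJ)/def2-SVP in the gas phase, in free energy (harmonic, 1 atm), above the reactant at its lowest located minimum. The treatment of low modes is a further setting, and with it the step has a barrier of 26.0 kcal/mol at ωB97M-V/def2-TZVP//B3LYP-D3(BJ)/def2-SVP in the gas phase, in free energy (low modes after Grimme, 1 atm), above the reactant at its lowest located minimum. The standard state is the final setting, which gives a barrier of 26.0 kcal/mol at ωB97M-V/def2-TZVP//B3LYP-D3(BJ)/def2-SVP in the gas phase, in free energy (low modes after Grimme, 1 M), above the reactant at its lowest located minimum. For the harmonic treatment, the same setting gives a barrier of 26.8 kcal/mol at ωB97M-V/def2-TZVP//B3LYP-D3(BJ)/def2-SVP in the gas phase, in free energy (harmonic, 1 M), above the reactant at its lowest located minimum.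

That leaves the starting point of the count. Every number up to here starts from the reactant at its lowest located minimum. The path has a minimum of its own at the reactant end, and from that zero the step has a barrier of 22.8 kcal/mol at ωB97M-V/def2-TZVP//B3LYP-D3(BJ)/def2-SVP in the gas phase, in electronic energy, above the minimum at the reactant end of the path.

Where does the step lead? The step has a -36.1 kcal/mol reaction energy at B3LYP-D3(BJ)/def2-SVP in the gas phase, in electronic energy, between the minima at the two ends of the path. It also has a -39.0 kcal/mol reaction energy at ωB97M-V/def2-TZVP//B3LYP-D3(BJ)/def2-SVP in the gas phase, in electronic energy, between the minima at the two ends of the path.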